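`COc1ccccc1[S@:8](=O)[O:6][CH2:3][C:9]#[CH:2]`

Let us look at what sits around the reacting atoms. S8 carries a benzene ring, whose methoxy group stands on the carbon next to the one bonded to S8. S8 also carries a doubly bonded oxygen and the singly bonded O6. O6 is bonded to the methylene carbon C3, and C3 is joined to the alkyne carbon C9. The other alkyne carbon, C2, is the terminal one and bears a hydrogen. Here is the step on the board: `COc1ccccc1[S@:8](=O)[O:6][CH2:3][C:9]#[CH:2]>>COc1ccccc1[S@@:8](=O)([CH:2]=[C:9]=[CH2:3])=[O:6]`.

Reading across the arrow, C2-S8 forms and C3-O6 breaks. C9-C3 rises to a double bond, and O6-S8 rises to a double bond. C2-C9 is drawn triple on the left and double on the right. As drawn, from left to right, this step is a [2,3] rearrangement of a propargyl sulfinate to an allenyl sulfone. At the transition state, the reacting atoms form a ring of five atoms.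

How high is the saddle point between these two structures? Does that height change with the kind of energy we quote? And from where do we count it?

To put a number on the board, we fix our terms: the level here is ωB97M-V/def2-TZVP//B3LYP-D3(BJ)/def2-SVP in the gas phase and the kind of energy electronic energy, save where another is named; a barrier is measured from the reactant at its lowest located minimum. We begin with a barrier of 27.4 kcal/mol at ωB97M-V/def2-TZVP//B3LYP-D3(BJ)/def2-SVP in the gas phase, in electronic energy, above the reactant at its lowest located minimum.

Now we go through the kinds of energy in turn. Zero-point energy is the vibrational energy that a molecule retains even in its lowest vibrational state. With that term included, we write a barrier of 27.3 kcal/mol at ωB97M-V/def2-TZVP//B3LYP-D3(BJ)/def2-SVP in the gas phase, in electronic energy with zero-point energy, above the reactant at its lowest located minimum. The barrier, counted from the reactant at its lowest located minimum, moves by 0.1 kcal/mol, which counts as about the same, when electronic energy with zero-point energy takes the place of electronic energy at B3LYP-D3(BJ)/def2-SVP in the gas phase.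

Enthalpy comes next, and the calculation has a barrier of 26.4 kcal/mol at ωB97M-V/def2-TZVP//B3LYP-D3(BJ)/def2-SVP in the gas phase, in enthalpy, above the reactant at its lowest located minimum. The barrier, counted from the reactant at its lowest located minimum, moves by 1.0 kcal/mol, which counts as about the same, when enthalpy takes the place of electronic energy at B3LYP-D3(BJ)/def2-SVP in the gas phase.

Then we turn to free energy, where the board takes a barrier of 29.2 kcal/mol at ωB97M-V/def2-TZVP//B3LYP-D3(BJ)/def2-SVP in the gas phase, in free energy (harmonic, 1 atm), above the reactant at its lowest located minimum. The barrier, counted from the reactant at its lowest located minimum, rises by 1.8 kcal/mol when free energy (harmonic, 1 atm) takes the place of electronic energy at B3LYP-D3(BJ)/def2-SVP in the gas phase. With the low modes treated apart, we write a barrier of 28.5 kcal/mol at ωB97M-V/def2-TZVP//B3LYP-D3(BJ)/def2-SVP in the gas phase, in free energy (low modes after Grimme, 1 atm), above the reactant at its lowest located minimum. The standard state is the final entry on our list, and there we have a barrier of 29.2 kcal/mol at ωB97M-V/def2-TZVP//B3LYP-D3(BJ)/def2-SVP in the gas phase, in free energy (harmonic, 1 M), above the reactant at its lowest located minimum and a barrier of 28.5 kcal/mol at ωB97M-V/def2-TZVP//B3LYP-D3(BJ)/def2-SVP in the gas phase, in free energy (low modes after Grimme, 1 M), above the reactant at its lowest located minimum.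

What about the starting point of the count? One molecule rearranges here, with no partner to separate from. The minimum at the reactant end of the path is a starting point of its own, and from it we count a barrier of 27.4 kcal/mol at ωB97M-V/def2-TZVP//B3LYP-D3(BJ)/def2-SVP in the gas phase, in electronic energy, above the minimum at the reactant end of the path.

Where does the step lead? The step has a -0.6 kcal/mol reaction energy at B3LYP-D3(BJ)/def2-SVP in the gas phase, in electronic energy, between the minima at the two ends of the path. It also has a -13.2 kcal/mol reaction energy at ωB97M-V/def2-TZVP//B3LYP-D3(BJ)/def2-SVP in the gas phase, in electronic energy, between the minima at the two ends of the path.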